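I start with the drawing: `Cl/[C:1]([CH3:7])=[CH:4]/[CH:3]=[O:8]>>Cl[C:1](=[CH2:7])/[CH:4]=[CH:3]\[OH:8]`. C1 carries a chlorine and a methyl group, and the methyl carbon is C7. H7 sits on C7. C1 shares its double bond with C4. C4 bears one hydrogen and is joined to C3. C3 is the aldehyde carbon, double-bonded to O8.

Now I compare the two sides. H7-C7 breaks. H7-O8 forms. C7-C1 rises to a double bond. C1-C4 drops to a single bond. C4-C3 rises to a double bond. C3-O8 drops to a single bond.

As drawn, from left to right, this step is a [1,5] sigmatropic shift of hydrogen from a methyl group, cis to the carbonyl group, to the oxygen of an enone or enal, giving a dienol.

What should I expect from the structures alone? The forecaster pictured H7, C7, C1, C4, C3 and O8 as one closed cycle. It reasoned that the double bonds would shift in concert with the hydrogen, in a single stage. It expected H7-C7 and H7-O8 to change in synchrony. The forecaster judged the step costly because the hydrogen would have to sit between two well separated atoms. The forecaster thought the carbonyl group would help somewhat by pulling electron density toward O8. From that cost the forecaster guessed a figure for the barrier. The forecaster reasoned that an uphill step should shift the transition state toward the product. The forecaster concluded that a nearly symmetric hydrogen transfer would still leave it central.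

I commit to those expectations and walk the path. The setting, unless another is named: electronic energy, B3LYP-D3(BJ)/def2-SVP, the gas phase, with a barrier measured from the minimum at the reactant end of the path. By bond order is meant the Wiberg bond order in the IAO basis, by charge the IAO charge.

I watch H7 first, between C7 and O8. At 4% of the stretch of the path in which the bonds change, the electronic energy at B3LYP-D3(BJ)/def2-SVP in the gas phase is 9.0 kcal/mol above the minimum at the reactant end of the path, with H7-O8 at 1.90 Å (bond order 0.04), H7-C7 at 1.10 Å (0.88).

Where does the transition state lie? The transition state lies at 48% of the stretch of the path in which the bonds change.

Its position comes next: the blind forecast that the transition state would be central holds: at the transition state the two forming and breaking bonds stand, on average, at 54% of their change in bond order; under 40% counts as early and over 60% as late, so it is central; the per cent of the stretch measures something else, the place on the way.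

How do H7-C7 and H7-O8 stand at that saddle point? H7-C7 and H7-O8 are about equally far along at the transition state.

The sequence: the blind forecast that the two bonds would change together along the path is left without a verdict here.

The forecast that the path would run in one stage holds: along the path the bonds change in one stage.

I turn to the height of the climb. The calculation gives a barrier that comes to 29.5 kcal/mol above the minimum at the reactant end of the path, in electronic energy at ωB97M-V/def2-TZVP//B3LYP-D3(BJ)/def2-SVP in the gas phase. The path itself has a barrier that comes to 27.5 kcal/mol above the minimum at the reactant end of the path, in electronic energy at B3LYP-D3(BJ)/def2-SVP in the gas phase. The blind forecast of 39.0 kcal/mol for the barrier in electronic energy above the minimum at the reactant end of the path at B3LYP-D3(BJ)/def2-SVP in the gas phase lies 11.5 kcal/mol over the calculated value.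

I go back to H7, now on O8, and to C7. At 97% of the stretch of the path in which the bonds change, the electronic energy at B3LYP-D3(BJ)/def2-SVP in the gas phase is 14.8 kcal/mol above the minimum at the reactant end of the path, with H7-O8 at 0.98 Å (bond order 0.77), H7-C7 at 1.91 Å (0.07). From the point at 97% of that stretch the energy has 3.2 kcal/mol yet to fall to the minimum at the product end of the path. Overall, I am left with a reaction energy that comes to 11.6 kcal/mol between the minima at the two ends of the path, in electronic energy at B3LYP-D3(BJ)/def2-SVP in the gas phase.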